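We begin with what the forecaster could see: the structures, the bonds that change, the level, the medium and the question asked. What it could not see is any number from the calculation. So let us put the step on the board the way it appeared: `COc1cccc(/[N:2]=[C:8](\C)[O:5][C:1](C)=O)c1>>COc1cccc([N:2]([C:8](C)=[O:5])[C:1](C)=O)c1`. As drawn, from left to right, this step is a Mumm rearrangement.

Let us read the drawing from the left. N2 is doubly bonded to C8, C8 carries a methyl group and O5, and O5 carries the acetyl carbon C1. N2 also bears the ring with its methoxy group. On the right, N2 holds both C1 and C8, and each of these is a carbonyl carbon with a methyl group. So N2-C1 forms and O5-C1 breaks, C8-O5 rises to a double bond, and C8-N2 drops to a single bond.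

Now we follow the forecaster's reasoning. The forecaster pictured one transition state, with C1 partly bonded to both N2 and O5. It reasoned that the lone pair on N2 would attack C1 while O5 departed. The ring on N2 was expected to help the nitrogen act as a nucleophile, but it would also delocalize some of that lone pair. The forecaster judged that the attack would not be especially easy, because conjugation with O5 would already deactivate the carbonyl at C1. The tight cyclic arrangement was thought to add to the cost. The forecaster argued that a strongly downhill step would pull the transition state toward the reactant side, but that the need for substantial bonding to both partners would keep it near the middle. It reasoned that the bond to N2 would be somewhat longer than the bond to O5, because the existing carbon-oxygen bond would be slow to break. The forecaster concluded with a figure for the barrier, a figure for each of these two bonds, and a central transition state.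

Now we turn to the calculation and take the two bonds at C1 in turn. We anchor the forming bond at its end point, where the calculation has an N2-C1 distance of 1.43 Å at the product end of the path. The optimised saddle geometry has an N2-C1 distance of 1.91 Å at the transition state. The forecast of 1.85 Å for N2-C1 came out 0.06 Å too short, which counts as a hit.

The breaking bond starts from an O5-C1 distance of 1.39 Å at the reactant end of the path. The same optimised saddle geometry carries an O5-C1 distance of 1.77 Å at the transition state. The forecast of 1.75 Å for O5-C1 came out 0.02 Å too short, which counts as a hit.

Next come the energies, and we fix a convention for them: unless something else is named, an energy here is a free energy (low modes after Grimme, 1 atm) at ωB97M-V/def2-TZVP on geometries from B3LYP-D3(BJ)/def2-SVP in the gas phase, and a barrier is counted from the reactant at its lowest located minimum. For the step as a whole, the calculation assigns a -10.3 kcal/mol reaction energy in free energy (low modes after Grimme, 1 atm) between the separate, relaxed molecules of the two sides at ωB97M-V/def2-TZVP//B3LYP-D3(BJ)/def2-SVP in the gas phase. How high is the climb from the reactant? With the saddle point and the minima on both sides kept as optimised at B3LYP-D3(BJ)/def2-SVP, the barrier in free energy (low modes after Grimme, 1 atm) above the reactant at its lowest located minimum in the gas phase comes to 17.9 kcal/mol at B3LYP-D3(BJ)/def2-SVP, 22.4 kcal/mol at M06-2X/6-311+G(d,p), 23.1 kcal/mol at M06-2X/6-31G(d), 20.4 kcal/mol at ωB97X-D/def2-SVP and 20.9 kcal/mol at ωB97M-V/def2-TZVP. The blind forecast of 28.0 kcal/mol for the barrier in free energy (low modes after Grimme, 1 atm) above the reactant at its lowest located minimum at ωB97M-V/def2-TZVP//B3LYP-D3(BJ)/def2-SVP in the gas phase came out 7.1 kcal/mol too high.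

We can also surround the molecule with a continuum and look at the climb in electronic energy. We try two models for each of two media. Going from the gas phase to a conductor-like polarizable continuum model of toluene at B3LYP-D3(BJ)/def2-SVP, in electronic energy, moves the barrier, counted from the reactant at its lowest located minimum, by 0.4 kcal/mol, which counts as about the same; going from the gas phase to the SMD (solvation model based on density) continuum model of toluene at B3LYP-D3(BJ)/def2-SVP, in electronic energy, lowers the barrier, counted from the reactant at its lowest located minimum, by 1.6 kcal/mol. Then the second medium: going from the gas phase to a conductor-like polarizable continuum model of acetonitrile at B3LYP-D3(BJ)/def2-SVP, in electronic energy, moves the barrier, counted from the reactant at its lowest located minimum, by 0.7 kcal/mol, which counts as about the same; going from the gas phase to the SMD (solvation model based on density) continuum model of acetonitrile at B3LYP-D3(BJ)/def2-SVP, in electronic energy, lowers the barrier, counted from the reactant at its lowest located minimum, by 1.5 kcal/mol.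

What remains is the electronic look of the saddle point, and again we begin with a convention: by bond order is meant the Wiberg bond order in the IAO basis, by charge the IAO charge, at B3LYP-D3(BJ)/def2-SVP. We set each charge beside its reactant value. The migrating carbon shows C1 with a charge of 0.53 e at the reactant end of the path and C1 with a charge of 0.51 e at the transition state. The nitrogen has N2 with a charge of -0.32 e at the reactant end of the path and N2 with a charge of -0.28 e at the transition state. The oxygen has O5 with a charge of -0.33 e at the reactant end of the path and O5 with a charge of -0.43 e at the transition state.

The two bonds at the migrating carbon come with a bond order of 0.41 for N2-C1 and a bond order of 0.47 for O5-C1. Around C8 we write down a bond order of 1.32 for C8-O5 and a bond order of 1.49 for C8-N2. Counted along the path, N2-C1 has covered 38% of the way to its product bond order, and O5-C1 has covered 52% of the way to its product bond order. The two forming and breaking bonds have made 45% of their change in bond order on average, with a synchronicity of 0.85 at the transition state. On the shape of the saddle point, the blind forecast that the transition state would be central holds: the saddle point is central.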